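The quinone `N#CC1=CC(=O)[CH:4]=[CH:6]C1=O` carries two ring double bonds. One joins C4 to C6, and each of these two carbons bears one hydrogen and is bonded to a ring carbonyl carbon. The other ring double bond carries the cyano group at one end. The carbon with that group stands next to the carbonyl carbon on C6, so it lies two bonds from C6 and three from C4. The partner is peracetic acid, `C[C:1](=[O:2])[O:5][OH:10]`: C1 bears a methyl group and the carbonyl oxygen O2, and a peroxy chain runs from C1 to O5, from O5 to O10 and from O10 to H10. The reaction as drawn is `N#CC1=CC(=O)[CH:4]=[CH:6]C1=O.C[C:1](=[O:2])[O:5][OH:10]>>N#CC1=CC(=O)[C@H:4]2[C@@H:6](C1=O)[O:10]2.C[C:1]([OH:2])=[O:5]`.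

The product `N#CC1=CC(=O)[C@@H:4]2[O:10][C@@H:6]2C1=O` holds a three-membered ring of two carbons and one oxygen, fused to the six-membered ring. Its oxygen is O10, now bonded to C4 and to C6. So C4-O10 and C6-O10 form, and C4-C6 drops to a single bond. O10 gives up both of its bonds in the acid: O10-O5 breaks and O10-H10 breaks. O2 and H10 stand at the two ends of a chain of five named atoms, and H10 ends on O2 as H10-O2 forms. At C1 the two oxygens trade roles: C1-O2 drops to a single bond and O5-C1 rises to a double bond, which gives acetic acid, `CC(=O)O`. The cyano group, both ring carbonyl groups and the second ring double bond stand unchanged in the product as drawn. All of these changes belong to the same step, and one saddle point separates the partners from the products.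

No structure was relaxed in a solvent: each number there rests on single points at the gas-phase geometries and is set against the gas phase; energies are electronic, at B3LYP-D3(BJ)/def2-SVP, the barrier counted from the complex of the two partners; 0.5 kcal/mol or less counts as about the same. The calculation gives this step a barrier of 28.7 kcal/mol in the gas phase. Through the step the six ring atoms of the quinone stay bonded in their ring, and the methyl group stays on C1. In acetonitrile the conductor-like model lowers the barrier by 3.1 kcal/mol and SMD lowers it by 3.2 kcal/mol. In toluene the conductor-like model lowers the barrier by 1.6 kcal/mol and SMD lowers it by 1.5 kcal/mol. Acetonitrile leaves the barrier 1.5 kcal/mol below where toluene leaves it, both in the conductor-like model. The charges are IAO charges. The named atoms are C4 and C6 of the ring double bond and C1, O2, O5, O10 and H10 of the acid; at them C4-O10, C6-O10 and H10-O2 form, O10-H10 and O10-O5 break, C4-C6 and C1-O2 drop to single bonds, and O5-C1 rises to a double bond. The named atoms bear about as much charge, whatever its sign, at the transition state as at the reactant end of the path. Take 100 steps computed alike whose named atoms bear about as much charge, signs aside, at the transition state: acetonitrile in the conductor-like model lowers the barrier in 46 of them, leaves it about the same in 36 and raises it in 18; this step is among the 46 with the lower barrier; in SMD acetonitrile lowers this step's barrier.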